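Groups at the reacting atoms, read off the drawing `O=[C:7]=[CH:8]Br.CC(C)(C)[CH:9]=[O:2]>>CC(C)(C)[C@H:9]1[C@H:8](Br)[C:7](=O)[O:2]1`: a bromine sits on C8, the terminal carbon of the ketene, and a tert-butyl group sits on C9, the aldehyde carbon. As drawn, from left to right, this step is a [2+2] cycloaddition of a ketene with a carbonyl compound to a beta-lactone. The left side holds two separate molecules: bromoketene, whose C7 is the central carbon of a cumulated pair of double bonds, and pivalaldehyde, whose O2 is the carbonyl oxygen. The right side holds one molecule, a four-membered ring of three carbons and one oxygen, with an exocyclic carbonyl oxygen on one ring carbon. Two bonds are new on the product side. C8-C9 forms between the two carbons that carry the substituents. The bromine and the tert-butyl group stand on adjacent ring atoms. C7-O2 forms between the central ketene carbon and the aldehyde oxygen. O2 is now the ring oxygen, and C7 is the carbonyl carbon of the lactone. Of the drawn double bonds, C8-C7 drops to a single bond and C9-O2 drops to a single bond; what is gone from each is its second bond, and no atom departs from either molecule. C8 and C9 are stereocentres in the product, and the drawing gives each a defined configuration; neither carbon is a stereocentre on the left side. Throughout this class two molecules become one; a single level serves throughout, B3LYP-D3(BJ)/def2-SVP in the gas phase, for geometries and harmonic frequencies too; each reaction energy is the difference between the separate, relaxed molecules of the two sides: what the product side has, less what the reactant side has; free energies are for ideal gases at 298.15 K, each species at 1 atm. A correction of +18.2 kcal/mol leads from this step's reaction energy of -36.4 kcal/mol in electronic energy to -18.2 kcal/mol in free energy. +14.7 kcal/mol is the entropy term by itself: two freely moving molecules have become one, which trades translation and rotation for vibration; the rest of the correction, +3.5 kcal/mol, is zero-point energy and thermal enthalpy. Across all classes, over 22,021 computed steps in which two molecules become one (none larger than 28 non-hydrogen atoms), the corrections have their median at +18.1 kcal/mol; +16.1 kcal/mol to +19.7 kcal/mol holds four in five; for a similar step of a class not counted here: add 18.1 kcal/mol to its electronic reaction energy; margin 2.0 kcal/mol. The margin is too narrow for some kinds of joining, though, whose correction is only about 15 kcal/mol. For the 383 steps counted in this class alone the correction has a median of +18.2 kcal/mol and spans +17.1 kcal/mol to +19.0 kcal/mol in four cases of five; the step told here stands inside that range. The finer rule puts the reaction energy in free energy of a further step of the class at its electronic reaction energy plus 18.2 kcal/mol, margin 1.1 kcal/mol, that range's farthest reach from its median; the two margins come from how far the corrections scatter; the error of the level itself is in neither. The coarser rule, worked on this step, gives -18.3 kcal/mol where the calculation has -18.2 kcal/mol: 0.1 kcal/mol apart, inside the coarser rule's margin of 2.0 kcal/mol. The class's rule on this step: -36.4 kcal/mol plus 18.2 kcal/mol gives -18.2 kcal/mol, which is the computed value to the tenth; the nearer estimate is the class's.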